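`O=C(C(F)(F)F)[c:8]1cc[c:6]([O:9][CH2:10][CH:4]=[CH2:7])[cH:2][cH:1]1`

Look at the drawing with me. The ring carbon C6 carries the oxygen O9, and O9 carries an allyl chain running C10, C4, C7. Next to C6 stands C2, a ring carbon with one hydrogen. Across the ring from C6, the carbon C8 carries the trifluoroacetyl group. Here is the step: `O=C(C(F)(F)F)[c:8]1cc[c:6]([O:9][CH2:10][CH:4]=[CH2:7])[cH:2][cH:1]1>>O=C(C(F)(F)F)[C:8]1=[CH:1][C@H:2]([CH2:7][CH:4]=[CH2:10])[C:6](=[O:9])C=C1`.

As drawn, from left to right, this step is a Claisen-type [3,3]-sigmatropic rearrangement of an allyl vinyl or allyl aryl ether, sulfide or amine.

Which bonds must change? C2-C7 forms and O9-C10 breaks. C6-O9 rises to a double bond, C10-C4 rises to a double bond, and C4-C7 drops to a single bond. At the saddle point six of the labelled atoms form a ring, in a chair shape.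

What would one expect from these structures? The forecaster reasoned that the ring would take on negative charge at the saddle point and that the trifluoroacetyl group would stabilise it. It expected a lower barrier than in the same ether without that group. The forecaster argued that the new carbonyl and the new carbon-carbon bond would fall short of repaying what the ring gives up. It concluded that the step would be mildly endothermic.

So how high is the barrier? Fix the convention now: what follows is electronic energy at ωB97M-V/def2-TZVP on geometries from B3LYP-D3(BJ)/def2-SVP in the gas phase, with each barrier counted from the reactant at its lowest located minimum, wherever nothing else is named. The calculation gives a 41.1 kcal/mol barrier in electronic energy above the reactant at its lowest located minimum at ωB97M-V/def2-TZVP//B3LYP-D3(BJ)/def2-SVP in the gas phase. The blind forecast of 32.0 kcal/mol for the barrier in electronic energy above the reactant at its lowest located minimum at ωB97M-V/def2-TZVP//B3LYP-D3(BJ)/def2-SVP in the gas phase came out 9.1 kcal/mol too low.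

Now walk through the kinds of energy, starting from that bare electronic value. Zero-point energy brings you to a 39.5 kcal/mol barrier in electronic energy with zero-point energy above the reactant at its lowest located minimum at ωB97M-V/def2-TZVP//B3LYP-D3(BJ)/def2-SVP in the gas phase. Enthalpy brings you to a 39.2 kcal/mol barrier in enthalpy above the reactant at its lowest located minimum at ωB97M-V/def2-TZVP//B3LYP-D3(BJ)/def2-SVP in the gas phase.

The free energy of activation is the difference in free energy between the saddle point and the reactant, the quantity that enters the rate of the step.

Here you meet a 40.4 kcal/mol barrier in free energy (harmonic, 1 atm) above the reactant at its lowest located minimum at ωB97M-V/def2-TZVP//B3LYP-D3(BJ)/def2-SVP in the gas phase. The treatment of the low modes brings a 40.0 kcal/mol barrier in free energy (low modes after Grimme, 1 atm) above the reactant at its lowest located minimum at ωB97M-V/def2-TZVP//B3LYP-D3(BJ)/def2-SVP in the gas phase. Moving the standard state leaves you with a 40.4 kcal/mol barrier in free energy (harmonic, 1 M) above the reactant at its lowest located minimum at ωB97M-V/def2-TZVP//B3LYP-D3(BJ)/def2-SVP in the gas phase. Its low-mode partner is a 40.0 kcal/mol barrier in free energy (low modes after Grimme, 1 M) above the reactant at its lowest located minimum at ωB97M-V/def2-TZVP//B3LYP-D3(BJ)/def2-SVP in the gas phase.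

What about the level of theory, with the geometries kept? On the geometries optimised at B3LYP-D3(BJ)/def2-SVP, the saddle point's and those of the minima on both sides, the barrier in electronic energy above the reactant at its lowest located minimum in the gas phase comes to 35.3 kcal/mol at B3LYP-D3(BJ)/def2-SVP, 33.3 kcal/mol at B3LYP-D3(BJ)/6-31G(d), 40.9 kcal/mol at M06-2X/6-311+G(d,p), 39.5 kcal/mol at ωB97X-D/6-311+G(d,p) and 41.1 kcal/mol at ωB97M-V/def2-TZVP. Set against B3LYP-D3(BJ)/def2-SVP, B3LYP-D3(BJ)/6-31G(d)//B3LYP-D3(BJ)/def2-SVP lowers the barrier, counted from the reactant at its lowest located minimum, by 2.0 kcal/mol; both barriers are in electronic energy in the gas phase. Set against B3LYP-D3(BJ)/def2-SVP, M06-2X/6-311+G(d,p)//B3LYP-D3(BJ)/def2-SVP raises the barrier, counted from the reactant at its lowest located minimum, by 5.6 kcal/mol; both barriers are in electronic energy in the gas phase. Set against B3LYP-D3(BJ)/def2-SVP, ωB97X-D/6-311+G(d,p)//B3LYP-D3(BJ)/def2-SVP raises the barrier, counted from the reactant at its lowest located minimum, by 4.2 kcal/mol; both barriers are in electronic energy in the gas phase.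

Solvent comes last. The barrier, counted from the reactant at its lowest located minimum, falls by 1.9 kcal/mol on the way from the gas phase into a conductor-like polarizable continuum model of acetonitrile, at B3LYP-D3(BJ)/def2-SVP, in electronic energy. Then the barrier, counted from the reactant at its lowest located minimum, falls by 1.5 kcal/mol on the way from the gas phase into the SMD (solvation model based on density) continuum model of acetonitrile, at B3LYP-D3(BJ)/def2-SVP, in electronic energy. For the other solvent, the barrier, counted from the reactant at its lowest located minimum, moves by 0.7 kcal/mol on the way from the gas phase into the SMD (solvation model based on density) continuum model of toluene, at B3LYP-D3(BJ)/def2-SVP, in electronic energy: the two values count as about the same.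

And where does the step lead? The step carries an 11.2 kcal/mol reaction energy in electronic energy between the reactant and the product, each at its lowest located minimum at ωB97M-V/def2-TZVP//B3LYP-D3(BJ)/def2-SVP in the gas phase. The blind forecast of 4.0 kcal/mol for the reaction energy in electronic energy between the reactant and the product, each at its lowest located minimum at ωB97M-V/def2-TZVP//B3LYP-D3(BJ)/def2-SVP in the gas phase came out 7.2 kcal/mol too low. The path has a 12.6 kcal/mol reaction energy in electronic energy between the minima at the two ends of the path at ωB97M-V/def2-TZVP//B3LYP-D3(BJ)/def2-SVP in the gas phase. It also shows a 14.6 kcal/mol reaction energy in electronic energy between the minima at the two ends of the path at B3LYP-D3(BJ)/def2-SVP in the gas phase.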